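Start with what sits on and around the reacting atoms in the reaction as drawn, `C[C:4]1=[CH:11][C@H:7]2[C:10](=O)[O:8][C@@H:3]1[C:1](C)=[C:2]2C=O>>C[c:4]1[cH:11][cH:7][c:2](C=O)[c:1](C)[cH:3]1.O=[C:10]=[O:8]`. C3 carries one hydrogen and the oxygen O8, and both of its carbon neighbours are substituted: C4 bears a methyl group, and C1 bears another. C7 carries one hydrogen and the carbonyl carbon C10. Of its two carbon neighbours, C11 bears just a hydrogen, while C2 bears the aldehyde group. So two methyl-bearing carbons flank C3, whereas one aldehyde-bearing carbon and one plain ring carbon flank C7. C10 and O8 carry nothing beyond the ester function itself: C10 has its carbonyl oxygen, and O8 links C10 to C3.

The step drawn here, read from left to right, is a retro-Diels-Alder loss of carbon dioxide from the bicyclic adduct of a 2-pyrone and an alkyne.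

The reactant is a bicycle in which C3 and C7 are joined by three bridges of two atoms each: the C11-C4 double bond, the C2-C1 double bond and the ester link through C10 and O8. Any two of these bridges make a six-membered ring with C3 and C7. C3 and C7 are also the two stereocentres of the reactant, and the products have none.

Two bonds break in this step, C7-C10 and C3-O8, and no bond forms between atoms that were apart. The ester bridge leaves as carbon dioxide, and in that molecule O8-C10 rises to a double bond. The six carbons left behind stay in one ring, which ends up as a benzene ring. In that ring C7-C11, C7-C2, C4-C3 and C3-C1 gain double-bond character, and C11-C4 and C2-C1, drawn as double bonds in the reactant, become bonds of the benzene ring. The substituents stay where they were: C2 keeps the aldehyde group, C1 and C4 keep their methyl groups, and C3 and C7 each keep one hydrogen. The organic product is therefore a benzaldehyde with one methyl group ortho and one para to the aldehyde group, and C3 is the ring carbon between the two methyl-bearing carbons.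

Counted from the minimum at the reactant end of the path, the energies are electronic, at B3LYP-D3(BJ)/def2-SVP in the gas phase; how far a bond has come is measured by the share made of its change in Wiberg bond order from end to end of the path. The step has a barrier of 17.2 kcal/mol and a reaction energy of -49.7 kcal/mol. The saddle point in numbers: C7-C10 1.75 Å (bond order 0.65) and C3-O8 1.94 Å (bond order 0.44). At the saddle point the two breaking bonds have come 41% of their way on the mean; its class, 372 steps computed alike, has a median of 39%, with eight of ten from 36% to 41%: this step lies at the upper edge of that span, within a point of its end. These steps split at their median reaction energy, -53.4 kcal/mol: the more downhill half has its saddle points at a median of 39%, the other half at 39%: within a point of each other: in this class the two halves do not part; this step is of the less downhill half. The 167 classes computed alike, cut in three by their median reaction energies: in the most downhill third (-107.9 kcal/mol to -35.0 kcal/mol) the classes' saddle points lie at a median of 26%, in the middle third at 39%, in the third at the uphill end (-7.8 kcal/mol to +38.4 kcal/mol) at 51%; this step's class, at -53.4 kcal/mol, is of the first third; for related steps textbooks know this direction, the more downhill the earlier the saddle point, as the Hammond postulate. Of every 100 steps of this step's class 0 have the bond in C7-C10's place further along at the saddle point, 83 the one in C3-O8's place, and in 17 the two are level or no call can be made; in this step C3-O8 is the further along. Eight of ten or more of the steps of this step's class keep within 3 points of its median; allow for as much on a next step of the class.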